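Which bonds change in the step `C#[C:5][C:2](C)=O.N/[CH:6]=[CH:8]\N>>C#[C:5][CH:8](N)[CH:6](N)[C:2](C)=O`, and what barrier does it have? C2-C6 forms, C5-C8 forms, C2-C5 breaks and C8-C6 drops to a single bond. Its class: steps of two public data sets, computed anew, in which bonds between the same elements form, break and change their order in the same pattern. One reactant is a methyl ketone that carries an ethynyl group on its carbonyl carbon: C2 bears the methyl group, the carbonyl oxygen and C5, and C5 is the inner carbon of the triple bond, whose outer carbon bears one hydrogen. The other reactant is an ethene with an amino group on each end: C6 and C8 are joined by a double bond, each of them bears one amino group and one hydrogen, and the two amino groups stand cis across the double bond as drawn. Both molecules are neutral as drawn and neither contains a ring. All four reacting atoms are carbon. The two alkene carbons enter between C2 and C5: C6 takes up C2 and C8 takes up C5, so the two-carbon unit is inserted into the bond that joined the carbonyl carbon to the alkyne. At the saddle point the reacting atoms C2, C5, C8 and C6 form a ring of four atoms. No hydrogen changes its atom, and the carbonyl group and the triple bond stay as drawn. The product is an open chain in which C6 now bears the acetyl group, and C8 the ethynyl group, each beside its amino group and its hydrogen, with a single bond between C6 and C8. Counted from the separated molecules: electronic energies, gas phase, geometries from B3LYP-D3(BJ)/def2-SVP throughout. The barrier of this step: 37.1 kcal/mol at M06-2X/def2-TZVP; 35.5 kcal/mol at ωB97M-V/def2-TZVP; the move, -1.6 kcal/mol. Among the 189 steps of its class computed alike the median move is +0.1 kcal/mol; between -1.0 kcal/mol and +1.5 kcal/mol lie eight of ten: this step lies under the lower end of that span. Between M06-2X/def2-TZVP and ωB97M-V/def2-TZVP the class's median move is small, +0.1 kcal/mol: on a next step of this class computed alike it is the allowance that counts: 1.4 kcal/mol around the barrier at M06-2X/def2-TZVP with the median added, as in eight of ten or more of these steps. This step's own sum, 37.2 kcal/mol, misses its barrier at ωB97M-V/def2-TZVP by 1.7 kcal/mol: more than the allowance; with nothing added the two barriers lie 1.6 kcal/mol apart; this step is one of the 189 steps counted.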